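`C[Si](C)(C)Cc1ccc(-[c:9]2[n:3][s:7][c:1](=O)[o:4]2)o1`

The reactant carries a five-membered ring of C9, N3, S7, C1 and O4. C1 stands between S7 and O4 and bears the carbonyl oxygen. C9 stands between N3 and O4 and bears a furan ring, and the far end of that furan bears a trimethylsilylmethyl group. The step as drawn is `C[Si](C)(C)Cc1ccc(-[c:9]2[n:3][s:7][c:1](=O)[o:4]2)o1>>C[Si](C)(C)Cc1ccc([C:9]#[N+:3][S-:7])o1.O=[C:1]=[O:4]`. The step drawn here, read from left to right, is a loss of carbon dioxide from a 1,3,4-oxathiazol-2-one to a nitrile sulfide. Two bonds break, C9-O4 and S7-C1. C1 leaves with O4 and the carbonyl oxygen as carbon dioxide, and C9, N3 and S7 stay on the furan ring as the nitrile sulfide.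

The forecaster reasoned that the furan ring on C9 should delocalize the dipole and lower the barrier somewhat. It thought the silylmethyl group a remote spectator. The forecaster judged the nitrile sulfide to be a high-energy dipole. The bonds of the two products were expected to repay the lost ring bonds only in part. The forecaster concluded that the reaction energy should be positive.

Energies are given in electronic energy at ωB97M-V/def2-TZVP//B3LYP-D3(BJ)/def2-SVP in the gas phase, unless something else is named, and a barrier is counted from the reactant at its lowest located minimum. For the saddle point between these two sides, the calculation gives a barrier in electronic energy above the reactant at its lowest located minimum at ωB97M-V/def2-TZVP//B3LYP-D3(BJ)/def2-SVP in the gas phase that comes to 39.5 kcal/mol. As for this climb, the blind forecast of 35.0 kcal/mol for the barrier in electronic energy above the reactant at its lowest located minimum at ωB97M-V/def2-TZVP//B3LYP-D3(BJ)/def2-SVP in the gas phase lies 4.5 kcal/mol under the calculated value.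

The same saddle point can be read with other functionals and basis sets. On the geometries optimised at B3LYP-D3(BJ)/def2-SVP, the saddle point's and those of the minima on both sides, the barrier in electronic energy above the reactant at its lowest located minimum in the gas phase comes to 32.5 kcal/mol at B3LYP-D3(BJ)/def2-SVP, 33.1 kcal/mol at B3LYP/6-31G(d), 36.0 kcal/mol at ωB97X-D/6-311+G(d,p), 39.1 kcal/mol at ωB97X-D/def2-SVP and 39.5 kcal/mol at ωB97M-V/def2-TZVP. Each shift below is counted against the level of the geometries. Going from B3LYP-D3(BJ)/def2-SVP to B3LYP/6-31G(d)//B3LYP-D3(BJ)/def2-SVP, in electronic energy in the gas phase, moves the barrier, counted from the reactant at its lowest located minimum, by 0.5 kcal/mol, which counts as about the same. Next, going from B3LYP-D3(BJ)/def2-SVP to ωB97X-D/6-311+G(d,p)//B3LYP-D3(BJ)/def2-SVP, in electronic energy in the gas phase, raises the barrier, counted from the reactant at its lowest located minimum, by 3.4 kcal/mol. Then, going from B3LYP-D3(BJ)/def2-SVP to ωB97X-D/def2-SVP//B3LYP-D3(BJ)/def2-SVP, in electronic energy in the gas phase, raises the barrier, counted from the reactant at its lowest located minimum, by 6.5 kcal/mol.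

Four continuum treatments come last. Going from the gas phase to a conductor-like polarizable continuum model of toluene at B3LYP-D3(BJ)/def2-SVP, in electronic energy, lowers the barrier, counted from the reactant at its lowest located minimum, by 1.3 kcal/mol. In the second treatment of that solvent, going from the gas phase to the SMD (solvation model based on density) continuum model of toluene at B3LYP-D3(BJ)/def2-SVP, in electronic energy, lowers the barrier, counted from the reactant at its lowest located minimum, by 1.5 kcal/mol. For the other solvent, going from the gas phase to a conductor-like polarizable continuum model of acetonitrile at B3LYP-D3(BJ)/def2-SVP, in electronic energy, lowers the barrier, counted from the reactant at its lowest located minimum, by 2.7 kcal/mol. Its second treatment completes the set: going from the gas phase to the SMD (solvation model based on density) continuum model of acetonitrile at B3LYP-D3(BJ)/def2-SVP, in electronic energy, lowers the barrier, counted from the reactant at its lowest located minimum, by 2.9 kcal/mol.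

What remains is where the step leads. The step ends on a reaction energy in electronic energy between the minima at the two ends of the path at ωB97M-V/def2-TZVP//B3LYP-D3(BJ)/def2-SVP in the gas phase that comes to 16.9 kcal/mol. Its end points show a reaction energy in electronic energy between the minima at the two ends of the path at B3LYP-D3(BJ)/def2-SVP in the gas phase that comes to 7.2 kcal/mol. Its two sides give a reaction energy in electronic energy between the separate, relaxed molecules of the two sides at ωB97M-V/def2-TZVP//B3LYP-D3(BJ)/def2-SVP in the gas phase that comes to 21.7 kcal/mol. The blind forecast of 6.0 kcal/mol for the reaction energy in electronic energy between the separate, relaxed molecules of the two sides at ωB97M-V/def2-TZVP//B3LYP-D3(BJ)/def2-SVP in the gas phase lies 15.7 kcal/mol under the calculated value.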